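How much does the barrier of this step depend on the kind of calculation, and what do I allow for on a next step of its kind?

Start from the groups at the labelled atoms in the drawing: `[H]/N=C1\N=[C:7](C)[O:1][CH:5]1[O:9]C>>[H]/N=C(\N=[C:7](\C)[O:9]C)[CH:5]=[O:1]`. C5 bears a hydrogen and a methoxy group, whose oxygen is O9. C7 bears a methyl group and stands in a double bond to the ring nitrogen. O1 links C5 and C7 inside the ring. The reactant is a five-membered ring of one oxygen, one nitrogen and three carbons. The remaining ring carbon stands between C5 and the ring nitrogen, and outside the ring it carries a double bond to a nitrogen with one hydrogen on it. The steps of its class are taken from two public data sets and computed anew: those in which the same pattern of bonds between the same elements forms, breaks and changes in order.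

Read across the arrow. Two bonds break and one forms. C5-O9 breaks, and the methoxy group leaves C5. C7-O9 forms, and that same methoxy group is bound to C7. C7-O1 breaks, and the ring opens. C5-O1 rises to a double bond. At the saddle point, the reacting atoms C7, O1, C5 and O9 form a ring of four atoms. The product, `[H]/N=C([CH:5]=[O:1])\N=[C:7](\C)[O:9]C`, is an open chain with an aldehyde group, C5 bearing its hydrogen and a double bond to O1, and with C7 bearing the methyl group and the methoxy group while its double bond to nitrogen stands as drawn in the reactant.

Barriers from the minimum at the reactant end of the path, in electronic energy, in the gas phase, on geometries optimised at B3LYP-D3(BJ)/def2-SVP. Between B3LYP/def2-SVP and B3LYP-D3(BJ)/def2-SVP this step's barrier moves by -0.5 kcal/mol: from 73.1 kcal/mol to 72.6 kcal/mol. Over 112 steps of the class, computed alike, that change has a median of -0.7 kcal/mol; its middle eight tenths run from -1.5 kcal/mol to -0.1 kcal/mol: this step lies inside that span. Add the class's median to a barrier at B3LYP/def2-SVP: in eight of ten or more of these steps the sum lay within 0.8 kcal/mol of the barrier at B3LYP-D3(BJ)/def2-SVP; on a next step of the class allow for as much. For this step too the sum came within the allowance: 72.4 kcal/mol, 0.2 kcal/mol from its barrier at B3LYP-D3(BJ)/def2-SVP; without the median added the miss is 0.5 kcal/mol; this step is itself among the 112 steps counted.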